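`FC(F)(F)/[CH:1]=[CH:8]/[CH:9]=[CH2:2].CCC(=O)[C:4](C)=[CH2:6]`

Six atoms make up the ring in which the bonds change: C1, C8, C9, C2, C4 and C6. The step as drawn is `FC(F)(F)/[CH:1]=[CH:8]/[CH:9]=[CH2:2].CCC(=O)[C:4](C)=[CH2:6]>>CCC(=O)[C@@:4]1(C)[CH2:2][CH:9]=[CH:8][C@H:1](C(F)(F)F)[CH2:6]1`.

As drawn, from left to right, this step is a Diels-Alder reaction.

Partner A is `[CH2:2]=[CH:9]/[CH:8]=[CH:1]/C(F)(F)F`, which bears C1, C2, C8 and C9, and partner B is `[CH2:6]=[C:4](C)C(=O)CC`, which bears C4 and C6.

Which bonds have to change? C2-C4 forms and C1-C6 forms, and these two new bonds close the ring. C2-C9, C8-C1 and C4-C6 each drop to a single bond, and C9-C8 rises to a double bond. Which groups stand at the reacting atoms? The trifluoromethyl group is on C1, while C4 carries a methyl group and a propanoyl group. C2 and C6 are methylene ends. Two ends of unlike substitution are thus being joined in each new bond, and that leaves an open question: do the two bonds stand at the same point at the transition state?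

What does that structure look like? The calculation locates an exo saddle point, in which the propanoyl carbonyl group is s-cis to the C4-C6 double bond, with a single imaginary frequency of 418i cm-1. Its optimised geometry has 2.47 Å for C2-C4 and 2.13 Å for C1-C6 at the transition state.

How is the bonding shared out there? Bond orders are Wiberg bond orders in the IAO basis and charges are IAO charges, at B3LYP-D3(BJ)/def2-SVP. The bond order of C2-C4 at the transition state, 0.25, is smaller than that of C1-C6, 0.41. In terms of the path to the product, C2-C4 has covered 26% of the way to its product bond order at the transition state, and C1-C6 has covered 42% of the way to its product bond order. Which of the two new bonds has come further? C1-C6 is further along than C2-C4 at the transition state.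

What has become of the three carbon-carbon double bonds of the drawing? The structure carries a bond order of 1.57 for C2-C9 at the transition state, a bond order of 1.44 for C8-C1 and a bond order of 1.45 for C4-C6. The single bond drawn between C8 and C9 carries a bond order of 1.36 for C9-C8.

Where between reactants and product does this point lie? On average the two forming bonds stand at 34% of their change in bond order, and the saddle point is early. Does anything stand between the two ends of the path? The path has a single stage.

How high is the climb? Unless the sentence names something else, read every energy as electronic energy at ωB97M-V/def2-TZVP on geometries from B3LYP-D3(BJ)/def2-SVP in the gas phase and every barrier as measured from the separated molecules. On that footing the calculation gives a barrier of 18.9 kcal/mol at ωB97M-V/def2-TZVP//B3LYP-D3(BJ)/def2-SVP in the gas phase, in electronic energy, above the separated molecules.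

What does it cost to bend each partner into shape? The electronic distortion energy of partner B at B3LYP-D3(BJ)/def2-SVP in the gas phase, 11.4 kcal/mol, is smaller than that of partner A, 18.9 kcal/mol. Against this cost stands an electronic interaction energy of -18.7 kcal/mol between the two distorted partners at the transition state at B3LYP-D3(BJ)/def2-SVP in the gas phase. The 18.9 kcal/mol of electronic energy to distort partner A, the 11.4 kcal/mol of electronic energy to distort partner B and the electronic interaction energy of -18.7 kcal/mol between them add up to the barrier of 11.6 kcal/mol in electronic energy above the separated molecules at B3LYP-D3(BJ)/def2-SVP in the gas phase.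

Which partner gives electrons? Partner A has given up 0.03 e of charge at the transition state, and partner B has taken up 0.03 e of charge at the transition state. The frontier orbitals of the separate partners offer two pairings, and the gap from the HOMO of partner A to the LUMO of partner B at B3LYP-D3(BJ)/def2-SVP, 5.7 eV, is larger than the gap from the HOMO of partner B to the LUMO of partner A at B3LYP-D3(BJ)/def2-SVP, 5.1 eV.

Where does the step end? The ring closes with a reaction energy of -47.2 kcal/mol at ωB97M-V/def2-TZVP//B3LYP-D3(BJ)/def2-SVP in the gas phase, in electronic energy, between the separate, relaxed molecules of the two sides.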